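The groups on and next to the reacting atoms stand in the drawn reaction, `C[Se@:8](=[O:6])[CH:3]1CCC(C#N)(C#N)C[CH2:7]1>>C[Se:8][OH:6].N#CC1(C#N)CC[CH:3]=[CH:7]C1`. As drawn, from left to right, this step is a selenoxide syn elimination. On the left, Se8 carries a methyl group, a double bond to O6 and a single bond to C3, a ring carbon with one hydrogen. The ring has six carbon atoms. Next to C3 lies the methylene carbon C7, which bears H7. Two cyano groups share the ring carbon opposite C3, and one further methylene separates that carbon from C7. O6 takes up H7: the H7-O6 bond forms, and H7-C7 breaks. C3-Se8 breaks in the same step. At the saddle point the reacting atoms C3, C7, H7, O6 and Se8 form a ring of five atoms. The products carry what is new: C7-C3 rises to a double bond in the ring, with one hydrogen each on C3 and C7, and Se8-O6 drops to a single bond in a separate molecule, where Se8 bears the methyl group and O6 bears the former H7. Counted from the reactant at its lowest located minimum: electronic energies, gas phase, geometries from B3LYP-D3(BJ)/def2-SVP throughout. Between B3LYP-D3(BJ)/def2-SVP and ωB97M-V/def2-TZVP this step's barrier moves by +7.7 kcal/mol: from 21.2 kcal/mol to 28.9 kcal/mol. Among the 151 steps of its class computed alike the median move is +7.8 kcal/mol; between +6.2 kcal/mol and +9.4 kcal/mol lie eight of ten: this step lies inside that span. Take the barrier at B3LYP-D3(BJ)/def2-SVP of a next step computed alike and add the median of its class; the barrier at ωB97M-V/def2-TZVP should lie within 1.6 kcal/mol of that: the sum lay that near in eight of ten or more of the steps counted. If nothing is added, this step's barrier at B3LYP-D3(BJ)/def2-SVP is 7.7 kcal/mol off the one at ωB97M-V/def2-TZVP; with the median added the sum reads 29.0 kcal/mol and misses by 0.1 kcal/mol: within the allowance. The 151 steps counted do not include this step.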